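`F[C:1]F.C[C:3]1=[CH:4]C1`

Two fluorine atoms sit on C1 of `F[C:1]F`, the difluorocarbene, a neutral carbon drawn with these two bonds alone. In the partner `C[C:3]1=[CH:4]C1`, a methylcyclopropene, a methyl group sits on C3, one hydrogen sits on C4, and a methylene group links C3 and C4 into a three-membered ring that holds the double bond C3-C4. The product side is `C[C@@:3]12C[C@@H:4]1[C:1]2(F)F`. The step drawn here, read from left to right, is an addition of a singlet carbene to an alkene (cyclopropanation).

C1-C3 and C1-C4 are the two new bonds, and C1 carries four bonds on the product side. C3-C4 drops to a single bond. No drawn bond is gone outright. The product has two three-membered rings sharing the C3-C4 bond, one closed by the methylene group and the other by C1 with its two fluorine atoms. On the product side C3 has four carbon neighbours, and C4 has three and its hydrogen. The product is drawn with a defined configuration at both C3 and C4.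

Each reaction energy is taken between the separate, relaxed molecules of the two sides; all energies are electronic energies in the gas phase; one set of geometries, optimised at B3LYP-D3(BJ)/def2-SVP, serves both levels. This step's reaction energy is -69.7 kcal/mol at B3LYP/def2-SVP and -72.8 kcal/mol at B3LYP-D3(BJ)/def2-SVP: the reaction energy shifts by -3.1 kcal/mol. Within the class, over 134 counted steps, the median shift is -4.2 kcal/mol and eight of ten fall between -7.1 kcal/mol and -3.4 kcal/mol; among those counted, this step lies over that span. For a further step of this class, take 4.2 kcal/mol off the value at B3LYP/def2-SVP, and the result estimates that step's reaction energy at B3LYP-D3(BJ)/def2-SVP, allowing 2.9 kcal/mol (how far that span reaches from its median); the margin is on the shift between the two levels alone, not on how accurate either level is. Applied to this step, the rule turns -69.7 kcal/mol into -73.9 kcal/mol (less 4.2 kcal/mol); the value computed at B3LYP-D3(BJ)/def2-SVP is -72.8 kcal/mol, a gap of 1.1 kcal/mol, inside the margin; since the margin is the span's longer side, a step beyond the end nearer the median can still lie inside it.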